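`C[C:9](C)=[CH:1]Br.Clc1ccc([C:5](=[O:4])[O:7][OH:8])cc1>>C[C:9]1(C)[C@H:1](Br)[O:8]1.Clc1ccc([C:5]([OH:4])=[O:7])cc1`

`C[C:9](C)=[CH:1]Br.Fc1cc(F)cc([C:5](=[O:4])[O:7][OH:8])c1>>C[C:9]1(C)[C@H:1](Br)[O:8]1.Fc1cc(F)cc([C:5]([OH:4])=[O:7])c1`

Read from left to right, both reactions drawn here are of one class: each is an epoxidation of an alkene by a peracid (the Prilezhaev reaction).

The single change between the two structures is the aryl group on C5 of the peracid. In the 4-chlorophenyl member this ring carries one chlorine atom, para to the ring carbon bonded to C5; in the 3,5-difluorophenyl member it carries two fluorine atoms, each meta to that ring carbon. C5 is the carbonyl carbon, double-bonded to O4 and single-bonded to O7. O7 is bonded to the peroxide oxygen O8, which bears H8. The alkene is the same in both members: C1 bears a bromine atom and a hydrogen, C9 bears two methyl groups, and a double bond joins C1 and C9. In both members, O8 forms new bonds to C9 and to C1, and the C9-C1 bond drops to a single bond. The O8-O7 and O8-H8 bonds break, and H8 forms a new bond to O4. The C5-O4 bond drops to a single bond, and the O7-C5 bond rises to a double bond. The aryl group thus stands on C5, next to O4 and O7, and the halogen atoms that differ lie further off, on the aryl ring. The products are an epoxide, a three-membered ring of two carbons and one oxygen that keeps the bromine atom and both methyl groups, and a carboxylic acid that keeps the aryl group of its member.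

Both kinds of energy are asked on one set of geometries, optimised at B3LYP-D3(BJ)/def2-SVP, with the harmonic frequencies from there; the level B3LYP-D3(BJ)/def2-SVP and the gas phase hold for every barrier here; both members' barriers are counted from the separated molecules; no lower barrier is named where the two lie within 1.0 kcal/mol; 298.15 K and 1 atm, ideal gas, are the conditions of the free energies; two freely moving molecules have become one body at the saddle point, which trades translation and rotation for vibration, and the free energy counts this trade where the electronic energy does not.

The barriers in electronic energy are 11.4 kcal/mol for the 4-chlorophenyl member and 10.4 kcal/mol for the 3,5-difluorophenyl member; at 1.0 kcal/mol apart the two are too close to call.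

The 4-chlorophenyl member comes to a barrier of 22.7 kcal/mol in free energy, the 3,5-difluorophenyl member to one of 21.6 kcal/mol; the gap is 1.1 kcal/mol, and the lower barrier is the 3,5-difluorophenyl member's.

The 4-chlorophenyl member's barrier moves by +11.3 kcal/mol from electronic energy to free energy, the 3,5-difluorophenyl member's by +11.2 kcal/mol: the gap (the 3,5-difluorophenyl member's barrier less the 4-chlorophenyl member's) goes from -1.0 kcal/mol to -1.1 kcal/mol and so moves by 0.1 kcal/mol.

Across 551 counted pairs of 404 reactions in this class, 10.9 kcal/mol is the median size of a barrier's move and 0.3 kcal/mol that of a gap's; eight of ten gaps move by 0.8 kcal/mol or less; the order that is called in electronic energy, in 390 pairs, stands in free energy in 361, is turned round in none and is too close to call in 29; the count holds this pair too.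

With a further pair of the class in view, the gap in free energy is estimated as the gap in electronic energy, plus or minus 0.8 kcal/mol in eight cases of ten; the barriers themselves move at least twice as far: 10.9 kcal/mol in the median against 0.3 kcal/mol; these numbers leave aside how near the harmonic treatment comes to the truth.

Worked on this pair: a move of 0.1 kcal/mol, within the 0.8 kcal/mol that eight of ten keep; in electronic energy the two are too close to call; in free energy the 3,5-difluorophenyl member has the lower barrier.

How often such an estimate holds was counted on some computed cases of the class; for further cases it may hold less often.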